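One new bond has to be made in `CC(=O)OC[N+:8](=[CH2:4])[CH-:1]/[CH:9]=[CH:2]/C>>CC(=O)OC[N:8]1[CH2:4][C@@H:2](C)[CH:9]=[CH:1]1`: C4-C2 forms, between the methylene end on N8 and the carbon that bears the methyl group at the terminus of the vinyl arm. No bond is drawn as broken, yet the drawing also changes elsewhere: N8-C4 drops to a single bond, C9-C2 drops to a single bond, and C1-C9 rises to a double bond. The step drawn here, read from left to right, is a 1,5-electrocyclisation of a C-vinyl azomethine ylide. On the left, N8 bears a formal positive charge and C1 a formal negative one; on the right, both charges are gone. The product carries a five-membered ring, and its one stereocentre is the carbon with the methyl group.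

The saddle point of this closure and the minima on both sides were optimised at B3LYP-D3(BJ)/def2-SVP in gas phase; the energies at ωB97M-V/def2-TZVP and ωB97X-D/6-311+G(d,p) are single points on those geometries. Three questions are open. How high does the saddle point lie above the reactant at each level? How much energy does the closure release at each level? And how wide is the gap between the optimising level and each of the others?

Unless something else is named, an energy here is an electronic energy at B3LYP-D3(BJ)/def2-SVP in the gas phase and a barrier is counted from the reactant at its lowest located minimum. For the climb to the saddle point, the calculation gives a barrier that comes to 9.3 kcal/mol above the reactant at its lowest located minimum, in electronic energy at B3LYP-D3(BJ)/def2-SVP in the gas phase. Single-point energies on the same geometries yield a barrier that comes to 7.3 kcal/mol above the reactant at its lowest located minimum, in electronic energy at ωB97M-V/def2-TZVP//B3LYP-D3(BJ)/def2-SVP in the gas phase. The second set of single points brings a barrier that comes to 7.9 kcal/mol above the reactant at its lowest located minimum, in electronic energy at ωB97X-D/6-311+G(d,p)//B3LYP-D3(BJ)/def2-SVP in the gas phase.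

Now the whole step, from the open reactant to the closed ring. Across it stands a reaction energy that comes to -41.8 kcal/mol between the reactant and the product, each at its lowest located minimum, in electronic energy at B3LYP-D3(BJ)/def2-SVP in the gas phase. The first set of single points has a reaction energy that comes to -50.4 kcal/mol between the reactant and the product, each at its lowest located minimum, in electronic energy at ωB97M-V/def2-TZVP//B3LYP-D3(BJ)/def2-SVP in the gas phase. The second set has a reaction energy that comes to -49.8 kcal/mol between the reactant and the product, each at its lowest located minimum, in electronic energy at ωB97X-D/6-311+G(d,p)//B3LYP-D3(BJ)/def2-SVP in the gas phase.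

What remains is the size of the shift in the barrier. With B3LYP-D3(BJ)/def2-SVP as the reference, ωB97M-V/def2-TZVP//B3LYP-D3(BJ)/def2-SVP gives a barrier, counted from the reactant at its lowest located minimum, that is 2.0 kcal/mol lower, in electronic energy in the gas phase. Turning to the remaining set of single points, with B3LYP-D3(BJ)/def2-SVP as the reference, ωB97X-D/6-311+G(d,p)//B3LYP-D3(BJ)/def2-SVP gives a barrier, counted from the reactant at its lowest located minimum, that is 1.4 kcal/mol lower, in electronic energy in the gas phase.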